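`C[Si](C)(C)CC[CH2:6][c:4]1[n:8][o:7][c:9](=O)[o:1]1`

A chain of three methylene groups capped by a trimethylsilyl group sits on the ring carbon C4 of the reactant in `C[Si](C)(C)CC[CH2:6][c:4]1[n:8][o:7][c:9](=O)[o:1]1>>C[Si](C)(C)CC[CH2:6][N:8]=[C:4]=[O:1].O=[C:9]=[O:7]`. C6 is the methylene carbon joined to C4, and the silicon stands beyond two further methylene groups. The ring itself has five members: two carbons, one nitrogen and two oxygens. C4 lies between N8 and O1, and C9 lies between O1 and O7, with a carbonyl oxygen outside the ring on C9; N8 and O7 are joined to each other and close the ring. On the product side the chain ends in an isocyanate, and carbon dioxide stands apart from it, built from C9, O7 and the former carbonyl oxygen.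

Setting the two sides against each other shows what the step has to do. C6 changes its neighbour: the C6-C4 bond breaks and the C6-N8 bond forms, so the chain passes from carbon to nitrogen. At N8 the ring opens: N8-O7 breaks. The ring opens again at C9: C9-O1 breaks, and O7-C9 rises to a double bond of carbon dioxide. O1 stays on C4, and C4-O1 rises to a double bond of the isocyanate. In the product N8 stands between C6 and C4, and C4 stands between N8 and O1. That makes one bond formed and three broken, with two others gaining double-bond character, all in the same step. The trimethylsilyl group and the two methylene groups beyond C6 are drawn unchanged on both sides.

No structure was relaxed in a solvent: each number there rests on single points at the gas-phase geometries and is set against the gas phase; energies are electronic, at B3LYP-D3(BJ)/def2-SVP, the barrier counted from the minimum at the reactant end of the path; 0.5 kcal/mol or less counts as about the same. The calculation gives this step a barrier of 38.2 kcal/mol in the gas phase. With the conductor-like model, acetonitrile raises the barrier by 0.9 kcal/mol; toluene raises it by 0.5 kcal/mol: the second counts as about the same as in the gas phase. With SMD, acetonitrile raises the barrier by 0.9 kcal/mol; toluene raises it by 0.5 kcal/mol: the second counts as about the same as in the gas phase. Which of the two continuum models is used, the conductor-like one or SMD, moves the barrier by no more than 0.5 kcal/mol for either solvent. The charges are IAO charges. The labelled atoms are C6, C4, N8, O7, C9 and O1 as drawn: C6-N8 forms, C6-C4, N8-O7 and C9-O1 break, C4-O1 rises to a double bond and O7-C9 rises to a double bond. The labelled atoms bear 0.32 e more charge, whatever its sign, at the transition state than at the reactant end of the path. Of every 100 steps computed alike whose labelled atoms bear over 0.10 e more charge, signs aside, at the transition state, acetonitrile in the conductor-like model lowers the barrier in 62, leaves it about the same in 21 and raises it in 17: this step is one of the 17 with the higher barrier; in SMD acetonitrile raises this step's barrier.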